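Bonds to keep track of in `C[Si](C)(C)OC[C@:7]1([O:5]C)[N:9]=[N:3]1>>C[Si](C)(C)OC[C:7][O:5]C.[N:9]#[N:3]`: C7-N9 and C7-N3, and both of them break. As drawn, from left to right, this step is a loss of dinitrogen from a diazirine to a carbene. Nothing new forms between heavy atoms in the drawing, so the whole job here is losing two bonds from one carbon.

Note on the structure: the reactant holds a three-membered ring with a nitrogen-nitrogen double bond in it. C7 is the ring carbon. It also bears the methoxy group through O5 and a methylene whose oxygen carries the trimethylsilyl group. On the product side, N9 and N3 leave as dinitrogen, drawn with a triple bond, and C7 keeps just O5 and the methylene.

Open questions for me. Do the two carbon-nitrogen bonds stretch by the same amount on the way to the saddle point? How far has each one come there? What is going on at N9-N3 and at O5-C7 meanwhile, and what happens to the charge on C7?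

Start with the geometry. Both of these bonds are drawn as single bonds, and the optimised reactant has a C7-N9 distance of 1.47 Å at the reactant end of the path and a C7-N3 distance of 1.46 Å. The saddle point has lengths of 2.02 Å for C7-N9 and 1.73 Å for C7-N3 at the transition state.

For how far each has come, a note on conventions: charges are IAO charges and bond orders are Wiberg bond orders in the IAO basis, at B3LYP-D3(BJ)/def2-SVP. The bond order of C7-N3 at the transition state, 0.66, is larger than that of C7-N9, 0.49. In terms of progress, C7-N9 has made 46% of its change in bond order at the transition state, and C7-N3 has made 30% of its change in bond order. Averaging over the pair, the two breaking bonds have made 38% of their change in bond order on average, and this is an early transition state.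

Now the two bonds that stay in place as drawn. At the saddle point the calculation has a bond order of 2.34 for N9-N3 at the transition state and a bond order of 1.28 for O5-C7.

Next, the charge on the carbon. C7 carries 0.32 e on C7 at the reactant end of the path and 0.15 e on C7 at the transition state.

Is there any intermediate stage to worry about? In the calculation, the path has a single stage.

Now the energies: the level is ωB97M-V/def2-TZVP//B3LYP-D3(BJ)/def2-SVP in the gas phase and the energies are given in electronic energy, unless something else is named; a barrier is counted from the minimum at the reactant end of the path. The climb comes out as a barrier of 27.1 kcal/mol in electronic energy above the minimum at the reactant end of the path at ωB97M-V/def2-TZVP//B3LYP-D3(BJ)/def2-SVP in the gas phase. The step, with dinitrogen gone and the carbene left behind, ends at a reaction energy of -2.7 kcal/mol in electronic energy between the minima at the two ends of the path at ωB97M-V/def2-TZVP//B3LYP-D3(BJ)/def2-SVP in the gas phase.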